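`C/[CH:9]=[CH:7]/[CH:6]=[CH:1]/Cl.C[CH:3]=[O:4]`

What has to happen to C1-C3 and C9-O4 when the two molecules in `C/[CH:9]=[CH:7]/[CH:6]=[CH:1]/Cl.C[CH:3]=[O:4]>>C[C@@H:9]1[CH:7]=[CH:6][C@H:1](Cl)[C@H:3](C)[O:4]1` become one?

The step drawn here, read from left to right, is a hetero-Diels-Alder reaction of a diene with a heterodienophile.

Two bonds have to be made, C1-C3 and C9-O4, and both are new on the product side. On the left stand two molecules. The diene `C/[CH:9]=[CH:7]/[CH:6]=[CH:1]/Cl` carries its double bonds at C7-C9 and C1-C6, both drawn trans, with C6-C7 as the single bond between them. Chlorine sits on C1 and a methyl group on C9. The heterodienophile, acetaldehyde `C[CH:3]=[O:4]`, brings the double bond C3-O4, with a methyl group on C3. On the right stands one molecule, the product `C[C@@H:9]1[CH:7]=[CH:6][C@H:1](Cl)[C@H:3](C)[O:4]1`, a six-membered ring with O4 as its oxygen. In it C1-C6 drops to a single bond, C7-C9 drops to a single bond and C3-O4 drops to a single bond, while C6-C7 rises to a double bond. The drawing fixes the configuration at C1, C3 and C9, the three ring carbons that carry a substituent.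

Energies, geometries and harmonic frequencies alike come from B3LYP-D3(BJ)/def2-SVP, gas phase; the class is one in which two molecules become one; for both reaction energies the reactant side's energy is taken off the product side's: a difference between the separate, relaxed molecules of the two sides; free energies are for ideal gases at 298.15 K, each species at 1 atm. This step has an electronic reaction energy of -26.5 kcal/mol; in free energy it stands at -7.0 kcal/mol: a correction of +19.5 kcal/mol. The entropy term alone comes to +15.6 kcal/mol: the product is one molecule where two moved and turned freely, and that motion is now vibration; zero-point energy and thermal enthalpy make up the other +3.9 kcal/mol of the correction. Taking every class together, over 22,021 computed steps in which two molecules become one, none larger than 28 non-hydrogen atoms, the median correction is +18.1 kcal/mol, four in five from +16.1 kcal/mol to +19.7 kcal/mol; so a step of no known class is estimated by its electronic reaction energy plus 18.1 kcal/mol, with 2.0 kcal/mol as the margin. That count is mostly of cycloadditions, though, and a whole class of any kind can lie outside its margin, often at about 15 kcal/mol. +18.7 kcal/mol is the median correction of 648 counted steps of this one class; four in five of them lie from +17.1 kcal/mol to +19.4 kcal/mol; this step's own correction lies over that range. With the class known, add 18.7 kcal/mol to a further step's electronic reaction energy to get the one in free energy, with a margin of 1.6 kcal/mol, as far as that range reaches from the median; a margin here is on the correction alone, not on the reaction energy's own accuracy. For this step the count of molecules alone leads to -8.4 kcal/mol, the calculation to -7.0 kcal/mol: a gap of 1.4 kcal/mol, inside the count's margin of 2.0 kcal/mol. The class's rule, worked likewise: -26.5 kcal/mol plus 18.7 kcal/mol gives -7.8 kcal/mol, 0.8 kcal/mol from the computed -7.0 kcal/mol, inside the class's margin of 1.6 kcal/mol; on this step the class's rule is the closer of the two; since the class's margin is the longer side of the class's range, a step beyond the end nearer the median can still lie inside that margin.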